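Notes to self, reading the reactant first: `Clc1cccc([C:2]([CH2:6][CH2:1][CH:9]=[CH2:7])=[CH2:8])c1`. The chlorophenyl group sits on the alkene carbon C2, whose double bond goes to the methylene C8. The chlorine stands on the aryl ring, meta to the ring carbon joined to C2. C2 also holds the methylene C6, and C6 is joined to the methylene C1. C1 carries C9, the inner carbon of the second alkene, which bears one hydrogen and has its double bond to the methylene C7. The aryl group is the one substituent on the reacting atoms, which run C8, C2, C6, C1, C9, C7 along the chain.

Now what has to change. C7-C8 forms and C1-C6 breaks. C9-C1 rises to a double bond and C6-C2 rises to a double bond. C7-C9 drops to a single bond and C2-C8 drops to a single bond. The whole step is `Clc1cccc([C:2]([CH2:6][CH2:1][CH:9]=[CH2:7])=[CH2:8])c1>>Clc1cccc([C:2](=[CH2:6])[CH2:8][CH2:7][CH:9]=[CH2:1])c1`, a Cope rearrangement. The product, `C=CCCC(=C)c1cccc(Cl)c1`, has the same constitution as the reactant, with C2 now double-bonded to C6.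

Both paths make and break the same bonds. They differ by name alone: the reacting atoms form a ring of six atoms at the transition state, a chair on one path and a boat on the other.

The forecaster reasoned that the chair would keep the two allyl fragments staggered and that the partial bonds would line up with little torsional cost. The forecaster argued that the boat would lie eclipsed, with C2 and C9 brought close to each other in an unfavourable interaction. It reasoned that the aryl group on C2 would act much alike in both shapes and should leave the ordering alone. The forecaster judged the chlorine too remote to alter the comparison. The forecaster expected that the chair path would have the lower barrier. It thought that the gap would be of the size typical for a simple acyclic system with an aryl group on a central carbon.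

Barriers are counted from the reactant at its lowest located minimum; unless something else is named they are given in electronic energy, in the gas phase, at ωB97M-V/def2-TZVP//B3LYP-D3(BJ)/def2-SVP. On the order of the two barriers, the blind forecast that the chair path would have the lower barrier holds: the barrier in electronic energy above the reactant at its lowest located minimum at ωB97M-V/def2-TZVP//B3LYP-D3(BJ)/def2-SVP in the gas phase on the chair path, 36.3 kcal/mol, is lower than that on the boat path, 44.3 kcal/mol. The blind forecast of 6.5 kcal/mol for the gap by which the chair path would lie below the other, both barriers taken in electronic energy above the reactant at its lowest located minimum at ωB97M-V/def2-TZVP//B3LYP-D3(BJ)/def2-SVP in the gas phase, came out 1.5 kcal/mol too small, which counts as a hit.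

In the calculation, the chair path is favoured over the boat path, of the paths computed. The barrier in electronic energy above the reactant at its lowest located minimum at ωB97M-V/def2-TZVP//B3LYP-D3(BJ)/def2-SVP in the gas phase of the chair path lies 8.0 kcal/mol below that of the boat path. Across the reaction itself, the reaction energy in electronic energy between the separate, relaxed molecules of the two sides at ωB97M-V/def2-TZVP//B3LYP-D3(BJ)/def2-SVP in the gas phase on the boat path, 0.0 kcal/mol, and that on the chair path, 0.0 kcal/mol, are about the same.

Energies aside, the next thing to look at is the two saddle-point structures, with the forming and the breaking bond in view. The charges are IAO charges and the bond orders are of Wiberg's kind, in the IAO basis, at B3LYP-D3(BJ)/def2-SVP. Start with the chair path: C7-C8 at the chair transition state, 1.80 Å, and C1-C6, 1.79 Å, are about the same. Going by the bond orders, at the chair transition state, C7-C8 is further along than C1-C6. Now the boat path: C7-C8 at the boat transition state, 2.16 Å, and C1-C6, 2.17 Å, are about the same. As for the position along each path, the transition state is central in both paths. Setting the two shapes side by side for the forming bond, C7-C8 at the chair transition state, 1.80 Å, is shorter than that bond at the boat transition state, 2.16 Å. The breaking bond gets the same treatment: C1-C6 at the boat transition state, 2.17 Å, is longer than that bond at the chair transition state, 1.79 Å.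

Does the C1-C6 distance at the transition state go along with the barrier?

In this pair the lower barrier in electronic energy above the reactant at its lowest located minimum at ωB97M-V/def2-TZVP//B3LYP-D3(BJ)/def2-SVP in the gas phase goes with the shorter C1-C6 distance at the transition state.

Next come the charges on the two carbons of the breaking bond. Taking the allyl side that carries C9, the charge on C1 at the boat transition state, -0.27 e, is more negative than that at the chair transition state, -0.24 e. On the aryl side, the charge on C6 at the chair transition state, -0.23 e, is more positive than that at the boat transition state, -0.27 e.

One more pair of energies, from the level that supplied the geometries: the barrier in electronic energy above the reactant at its lowest located minimum at B3LYP-D3(BJ)/def2-SVP in the gas phase on the chair path, 29.8 kcal/mol, is lower than that on the boat path, 38.0 kcal/mol.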